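The question: for the step `CC(=O)O[C:3]1=[CH:1][C@@H:4](C)[O:9][C:5](=O)[CH2:6]1>>CC(=O)O[C:3](/[CH:1]=[CH:4]\C)=[CH2:6].O=[C:5]=[O:9]`, what barrier does the calculation give, how long are the two breaking bonds at the transition state, and where on the path does that transition state stand?

The forecaster could see the structures, the bonds that change, the level and the medium, and it could see no number of the calculation, neither an energy nor a length. As drawn, from left to right, this step is a retro-hetero-Diels-Alder loss of carbon dioxide from a 3,6-dihydro-2-pyranone to a diene.

The drawn ring has six atoms: C3, C1, C4, O9, C5 and C6. C3 carries the acetoxy group and is double-bonded to C1. C4 carries a methyl group. C5 is the carbonyl carbon, bonded to O9 and C6. Two bonds break, C6-C5 and C4-O9. C6-C3, C1-C4 and O9-C5 each rise to a double bond, and C3-C1 drops to a single bond. C5 leaves with O9 and its carbonyl oxygen as carbon dioxide.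

The forecaster reasoned that no charges would separate and no intermediate would be needed. It reasoned that the cost of stretching two single bonds would set the barrier. The forecaster judged that the payback from the diene and carbon dioxide would arrive only once both bonds were stretched well beyond bonding distance. The forecaster inferred a single committed figure for the barrier from that cost. The forecaster expected both bonds to be clearly broken at the transition state and short of product separation. It expected C6-C5 to be the longer of the two. The forecaster pictured both bonds as partly gone, so the transition state should sit central on the path.

Now the calculation. It locates a saddle point with a single imaginary frequency of 467i cm-1. In the motion across that point, C6-C5 makes up 50% of the stretching of the two breaking bonds in the imaginary mode, and C4-O9 makes up 50% of the stretching of the two breaking bonds in the imaginary mode. The path has a single stage.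

The energies come next. Energies are given in electronic energy at ωB97M-V/def2-TZVP//B3LYP-D3(BJ)/def2-SVP in the gas phase, unless something else is named, and a barrier is counted from the reactant at its lowest located minimum. The overall balance of the step is a reaction energy of 6.5 kcal/mol in electronic energy between the separate, relaxed molecules of the two sides at ωB97M-V/def2-TZVP//B3LYP-D3(BJ)/def2-SVP in the gas phase. The climb comes out as a 46.2 kcal/mol barrier in electronic energy above the reactant at its lowest located minimum at ωB97M-V/def2-TZVP//B3LYP-D3(BJ)/def2-SVP in the gas phase. The blind forecast of 37.0 kcal/mol for the barrier in electronic energy above the reactant at its lowest located minimum at ωB97M-V/def2-TZVP//B3LYP-D3(BJ)/def2-SVP in the gas phase came out 9.2 kcal/mol too low.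

The two breaking bonds are the next matter. The carbon-carbon bond of the pair runs from C6-C5 at 1.52 Å at the reactant end of the path to C6-C5 at 1.75 Å at the transition state. The forecast of 2.25 Å for C6-C5 came out 0.50 Å too long. The carbon-oxygen bond of the pair runs from C4-O9 at 1.44 Å at the reactant end of the path to C4-O9 at 2.27 Å at the transition state. The forecast of 2.10 Å for C4-O9 came out 0.17 Å too short.

That leaves the electrons in these bonds. The bond orders are of Wiberg's kind, in the IAO basis and the charges are IAO charges, at B3LYP-D3(BJ)/def2-SVP. The breaking pair stands at a bond order of 0.64 for C6-C5 at the transition state and a bond order of 0.22 for C4-O9. Around the ring the calculation has a bond order of 1.23 for C6-C3, a bond order of 1.48 for C1-C4 and a bond order of 1.37 for C3-C1. The departing fragment carries a bond order of 1.52 for O9-C5. The oxygen that leaves the ring has a charge of -0.34 e on O9 at the reactant end of the path beside a charge of -0.47 e on O9 at the transition state. Its former carbon partner has a charge of 0.10 e on C4 at the reactant end of the path beside a charge of 0.06 e on C4 at the transition state.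

Last comes the position on the path. Along the path C4-O9 changes before C6-C5. C6-C5 has made 33% of its change in bond order at the transition state, and C4-O9 has made 76% of its change in bond order. The two breaking bonds have made 54% of their change in bond order on average. The blind forecast that the transition state would be central holds: the transition state is central.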